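Notes to self: the bonds to make and break, by label, off this drawing: `CO/[C:6]([CH:9]=[CH2:3])=[CH:4]\COC/[CH:5]=[CH:1]/C(F)(F)F>>CO[C:6]1=[CH:9][CH2:3][C@@H:1](C(F)(F)F)[C@@H:5]2COC[C@H:4]12`. As drawn, from left to right, this step is an intramolecular Diels-Alder reaction.

New on the product side are C3-C1 and C4-C5, both carbon-carbon single bonds. C3-C9, C6-C4 and C1-C5 are drawn double in the reactant, and each drops to a single bond. C9-C6 rises to a double bond.

The reactant is an open-chain ether with no ring. One arm of its oxygen is a methylene leading to C4, and C4 is double-bonded to C6. C6 carries a methoxy group and the vinyl unit C9 and C3, which gives the conjugated stretch C3, C9, C6, C4 with C3 as its terminal methylene. The other arm is a methylene leading to C5, which is double-bonded to C1, and C1 carries a trifluoromethyl group.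

The product has two rings sharing one bond: a six-membered all-carbon ring and a five-membered ring of four carbons and one oxygen. C4-C5 is the shared bond, and it closes the oxygen ring through the ether chain. C3-C1 closes the all-carbon ring.

At the reacting atoms: the methoxy group stands on C6, at the ring double bond to C9. C1 holds the trifluoromethyl group and one hydrogen, C3 is a ring methylene, and C4 and C5 hold one hydrogen each. C1, C4 and C5 are stereocentres in the product as drawn.

Electronic energies in the gas phase are used throughout; one set of geometries, optimised at B3LYP-D3(BJ)/def2-SVP, serves both levels; by reaction energy is meant the difference between the reactant and the product, each at its lowest located minimum. This step's reaction energy is -45.3 kcal/mol at M06-2X/def2-TZVP and -47.4 kcal/mol at ωB97M-V/def2-TZVP: a shift of -2.1 kcal/mol. Among the 360 steps counted for this class, the shift has its median at -3.2 kcal/mol; -4.0 kcal/mol to -2.5 kcal/mol holds eight of ten; this step, one of those counted, lies over that span. As to a further step of the class, the reaction energy at ωB97M-V/def2-TZVP is estimated as the one at M06-2X/def2-TZVP less 3.2 kcal/mol; 0.8 kcal/mol is the margin (how far that span reaches from its median); the margin tells how well the one level can stand in for the other in this class, not how accurate either is. Worked on this step, -45.3 kcal/mol less 3.2 kcal/mol makes -48.5 kcal/mol; the calculation at ωB97M-V/def2-TZVP has -47.4 kcal/mol, a gap of 1.1 kcal/mol, outside the margin.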